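The forecaster had the drawn structures, the list of bonds that change, and the name of the method. It had no energy, no distance and no geometry of the saddle point. The reactant is `C=C(C)/N=C(\C)N`, written with atom labels as `C=[C:6](/[N:5]=[C:3](/N)[CH3:7])[CH3:1]`. The products are `C=C=NC(=C)N` and methane, `C`.

Anyone can read the bookkeeping off the drawings. The methyl carbon C1 hangs on C6, and the C1-C6 bond breaks. H7 sits on the methyl carbon C7, and the C7-H7 bond breaks. The new bond C1-H7 forms and gives methane. What remains is the chain C7, C3, N5, C6. In it C7-C3 rises to a double bond, C3-N5 drops to a single bond, and C6-N5 rises to a double bond. The reacting atoms C1, C6, N5, C3, C7 and H7 make a ring of six.

The forecaster reasoned that the carbon-carbon bond to be given up has nothing attached that would weaken it. It thought that the departing methyl group could not stabilise any charge or radical character building up on its carbon. The hydrogen to be handed over was thought to get only slight help from the neighbouring amidine carbon and its amino group. The forecaster concluded that the barrier should be of the kind linked with thermal expulsion of methane from hydrocarbons. On geometry, the forecaster argued that the carbon-carbon bond would have to stretch a good deal before the methyl carbon could bind the hydrogen. It therefore expected a long gap between the two carbons, and it expected the new bond to hydrogen to be still longer than an ordinary one. The forecaster inferred from that stretching that the transition state would be late.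

Now the geometry of the saddle point. The calculation gives lengths of 1.39 Å for C1-H7 and 1.42 Å for C7-H7 and 2.23 Å for C1-C6 at the transition state. For the bonding behind those distances, by bond order is meant the Wiberg bond order in the IAO basis, by charge the IAO charge, at B3LYP-D3(BJ)/def2-SVP on the data set's geometries. On how far each bond has come: C1-H7 stands at 48% of its change in bond order at the transition state, C7-H7 stands at 54% of its change in bond order, and C1-C6 stands at 63% of its change in bond order. For the average over them, the three forming and breaking bonds have made 55% of their change in bond order on average. The calculation also gives a synchronicity of 0.92 at the transition state. In the chain that stays, it finds a C7-C3 bond order of 1.30 at the transition state, a C3-N5 bond order of 1.30 and a C6-N5 bond order of 1.59. The departing methyl carbon appears as C1 with a charge of -0.55 e, and the hydrogen between the two carbons as H7 with a charge of 0.18 e.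

Next the energies, with the convention stated once: what follows is electronic energy at B3LYP-D3/TZVP in the gas phase wherever nothing else is named, with each barrier counted from the reactant as the data set optimised it on its own. The energies are the RGD1 data set's own, at B3LYP-D3/TZVP; the set assigned the saddle point to this reaction with a trained classifier and reports no path followed from it at a DFT level; bond orders and charges are ours, at B3LYP-D3(BJ)/def2-SVP on the data set's geometries. For the expulsion of methane the calculation gives a barrier of 81.0 kcal/mol in electronic energy at B3LYP-D3/TZVP in the gas phase (above the reactant as the data set optimised it on its own). Between the two sides it gives a reaction energy of 33.7 kcal/mol in electronic energy at B3LYP-D3/TZVP in the gas phase (between the molecules of the two sides, each as the data set optimised it on its own). For the back reaction, methane adding to the cumulated product, it gives a reverse barrier of 47.3 kcal/mol in electronic energy at B3LYP-D3/TZVP in the gas phase (above the separate products, each as the data set optimised it on its own).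

That leaves the guesses, one by one. On the height of the barrier: the blind forecast of 68.0 kcal/mol for the barrier in electronic energy at B3LYP-D3/TZVP in the gas phase (above the reactant as the data set optimised it on its own) came out 13.0 kcal/mol too low. On the new bond to hydrogen: the blind forecast of 1.45 Å for C1-H7 at the transition state came out 0.06 Å too long, which counts as a hit. On the carbon-carbon gap: the forecast of 2.20 Å for C1-C6 came out 0.03 Å too short, which counts as a hit. On the place of the saddle point between the two sides: the blind forecast that the transition state would be late does not hold: the saddle point is central.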